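The bonds to be made and broken are named by the atom labels of the reaction as drawn, `N#C[C:2]1=[CH:6][CH:8]=[CH:7]C1.CC1(C)CC(C)(C)[C:3]1=[S:1]>>CC1(C)CC(C)(C)[C:3]12[C@@:2]1(C#N)C[C@H:7]([CH:8]=[CH:6]1)[S:1]2`. As drawn, from left to right, this step is a hetero-Diels-Alder reaction of a diene with a thiocarbonyl compound.

Two bonds have to be made, C2-C3 and C7-S1, and no pair of atoms comes apart outright. On the left stand two separate molecules. The diene is a cyclopentadiene ring with double bonds at C2-C6 and C8-C7, and a single bond at C6-C8. A ring methylene bridges C2 and C7. C2 carries the cyano group, and C7 carries a hydrogen. The thiocarbonyl compound is a four-membered carbon ring. Its ring carbon C3 holds S1 by a double bond, and each of the two ring neighbours of C3 carries two methyl groups. A methylene joins those two neighbours and closes the ring.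

On the right stands one molecule. The new bond C2-C3 joins the cyano-bearing end of the diene to the thiocarbonyl carbon, and the new bond C7-S1 joins the other end of the diene to sulfur. C3-S1 drops to a single bond. C2-C6 drops to a single bond. C8-C7 drops to a single bond. C6-C8 rises to a double bond. The product contains a new six-membered ring with one sulfur atom in it, and the old ring methylene bridges that ring across. C3 is the spiro centre that links this bicycle to the four-membered ring.

Each reaction energy is taken between the separate, relaxed molecules of the two sides; the geometries come from B3LYP-D3(BJ)/def2-SVP and stay the same at both levels; the comparison is of electronic energies in the gas phase. From B3LYP-D3(BJ)/def2-SVP to ωB97M-V/def2-TZVP this step's reaction energy goes from -13.2 kcal/mol to -18.4 kcal/mol, a shift of -5.2 kcal/mol. Over 160 counted steps of this class, the shift has its median at -3.8 kcal/mol; -5.9 kcal/mol to -1.6 kcal/mol holds eight of ten; this step is among those counted and lies inside that span. For a further step of this class, take 3.8 kcal/mol off its reaction energy at B3LYP-D3(BJ)/def2-SVP to estimate the one at ωB97M-V/def2-TZVP, give or take 2.2 kcal/mol, that span's farthest reach from its median; the margin is on the shift between the two levels alone, not on how accurate either level is; in this class the margin exceeds half of the median shift (2.2 kcal/mol against 3.8 kcal/mol): eight of ten counted steps shift the same way, by anything from -5.9 kcal/mol to -1.6 kcal/mol, so the rule gives the direction rather than the size. Worked on this step, -13.2 kcal/mol less 3.8 kcal/mol makes -17.0 kcal/mol, against -18.4 kcal/mol at ωB97M-V/def2-TZVP, 1.4 kcal/mol away, inside the margin; taken over unchanged, the value at B3LYP-D3(BJ)/def2-SVP would lie 5.2 kcal/mol from the one at ωB97M-V/def2-TZVP.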